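`C[C@@]1(CO)C[C@@H:5]2[CH:1]=[CH:3][C@H:8]1[N:2]=[N:9]2`

On the left, C8 carries one hydrogen and is bonded to the ring carbon holding a methyl group and a hydroxymethyl group, while C5 carries one hydrogen and is bonded to a ring methylene: `C[C@@]1(CO)C[C@@H:5]2[CH:1]=[CH:3][C@H:8]1[N:2]=[N:9]2>>C[C@@]1(CO)C[CH:5]=[CH:1][CH:3]=[CH:8]1.[N:9]#[N:2]`.

The step drawn here, read from left to right, is a retro-Diels-Alder loss of dinitrogen from the bicyclic adduct of an azine and an alkene.

The left side is one bicyclic molecule. Its bridgeheads, C5 and C8, are joined by three bridges: the alkene carbons C1 and C3, the azo nitrogens N2 and N9, and the methylene with the substituted carbon. The right side is two separate molecules: dinitrogen, and a cyclohexadiene, a six-membered carbon ring with the methyl and hydroxymethyl groups on one ring carbon. Two bonds break, C5-N9 and N2-C8, and both nitrogens leave as one molecule. Atoms that start apart stay apart, with the new bonding all between existing partners. N9-N2 rises to a triple bond. C5-C1 rises to a double bond, and C8-C3 rises to a double bond. C3-C1 drops to a single bond, which places it between the two double bonds of the diene. C5 and C8 are stereocentres on the left and alkene carbons on the right, each still with its one hydrogen.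

All energies are electronic energies in the gas phase; the two levels differ in how the energy is computed, not in the structures: the geometries are those of B3LYP-D3(BJ)/def2-SVP; by reaction energy is meant the difference between the separate, relaxed molecules of the two sides. From B3LYP-D3(BJ)/def2-SVP to B3LYP-D3(BJ)/def2-TZVP this step's reaction energy goes from -34.7 kcal/mol to -41.5 kcal/mol, a shift of -6.8 kcal/mol. Over 538 counted steps of this class, the shift has a median of -5.9 kcal/mol, eight of ten from -6.4 kcal/mol to -5.3 kcal/mol; this step, one of those counted, lies under that span. For a further step of this class, take 5.9 kcal/mol off the value at B3LYP-D3(BJ)/def2-SVP, and the result estimates that step's reaction energy at B3LYP-D3(BJ)/def2-TZVP, allowing 0.6 kcal/mol (how far that span reaches from its median); that margin is on the change of level alone. Applied to this step, the rule turns -34.7 kcal/mol into -40.6 kcal/mol (less 5.9 kcal/mol), against -41.5 kcal/mol at B3LYP-D3(BJ)/def2-TZVP; the two values lie 0.9 kcal/mol apart, outside the margin.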